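Read as drawn, the two molecules and their product are `N#CC[N:3]=[N+:8]=[N-:1].C[C:6]#[C:9]Cc1ccccc1>>C[c:6]1[n:1][n:8][n:3](CC#N)[c:9]1Cc1ccccc1`. In the azide, N3 carries a cyanomethyl group, N8 is the central nitrogen and N1 is the terminal one. In the alkyne, C6 carries a methyl group and C9 carries a benzyl group. Both alkyne carbons bear a substituent, so neither end carries a hydrogen. The new bonds are N3-C9 and N1-C6. The product `Cc1nnn(CC#N)c1Cc1ccccc1` holds a five-membered ring of three nitrogens and two carbons, and its cyanomethyl and benzyl groups stand on neighbouring ring atoms. The step drawn here, read from left to right, is a 1,3-dipolar cycloaddition of an azide to an alkyne.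

From the structures one would expect the cyano group to pull electron density from the azide through the methylene. The forecaster reasoned that the methyl and benzyl groups would be weak donors and would leave the alkyne unactivated. The forecaster concluded that no strong pairing of the partners would arise and that the orbital gap would stay large. The cyanomethyl group beside the benzylic methylene should add slightly to the barrier. For the reaction energy, the forecaster reasoned that two pi bonds would be traded for two new sigma bonds and the stabilisation of the new ring. That trade should make the step strongly exothermic.

For the numbers that follow, unless something else is named, an energy here is an electronic energy at ωB97M-V/def2-TZVP on geometries from B3LYP-D3(BJ)/def2-SVP in the gas phase and a barrier is counted from the separated molecules. The calculation gives a barrier of 16.4 kcal/mol at ωB97M-V/def2-TZVP//B3LYP-D3(BJ)/def2-SVP in the gas phase, in electronic energy, above the separated molecules. The blind forecast of 25.0 kcal/mol for the barrier in electronic energy above the separated molecules at ωB97M-V/def2-TZVP//B3LYP-D3(BJ)/def2-SVP in the gas phase came out 8.6 kcal/mol too high.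

The two molecules also meet in a minimum ahead of the saddle point, and this second starting point yields a barrier of 26.0 kcal/mol at ωB97M-V/def2-TZVP//B3LYP-D3(BJ)/def2-SVP in the gas phase, in electronic energy, above the complex of the two partners. Counted from the complex of the two partners the barrier in electronic energy at B3LYP-D3(BJ)/def2-SVP in the gas phase is 11.5 kcal/mol higher than counted from the separated molecules. The depth of the complex is no sharp number here: in a double-zeta basis close partners borrow each other's basis functions, and that lowers both the complex and the transition state by a few kcal/mol against the separated molecules.

The next thing to vary is the method applied to fixed structures. Keeping the structures of the saddle point and of the minima on both sides as B3LYP-D3(BJ)/def2-SVP gave them, the barrier in electronic energy above the separated molecules in the gas phase is 10.0 kcal/mol at B3LYP-D3(BJ)/def2-SVP, 18.6 kcal/mol at B3LYP/6-31G(d), 15.8 kcal/mol at M06-2X/6-311+G(d,p), 14.4 kcal/mol at M06-2X/6-31G(d) and 16.4 kcal/mol at ωB97M-V/def2-TZVP. Set against the method that supplied the geometries, in electronic energy in the gas phase, the change from B3LYP-D3(BJ)/def2-SVP to B3LYP/6-31G(d)//B3LYP-D3(BJ)/def2-SVP raises the barrier, counted from the separated molecules, by 8.6 kcal/mol. In the same comparison, in electronic energy in the gas phase, the change from B3LYP-D3(BJ)/def2-SVP to M06-2X/6-311+G(d,p)//B3LYP-D3(BJ)/def2-SVP raises the barrier, counted from the separated molecules, by 5.8 kcal/mol. Likewise, in electronic energy in the gas phase, the change from B3LYP-D3(BJ)/def2-SVP to M06-2X/6-31G(d)//B3LYP-D3(BJ)/def2-SVP raises the barrier, counted from the separated molecules, by 4.4 kcal/mol.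

The last variation is the surrounding medium. Going from the gas phase to a conductor-like polarizable continuum model of acetonitrile at B3LYP-D3(BJ)/def2-SVP, in electronic energy, raises the barrier, counted from the separated molecules, by 3.4 kcal/mol, and going from the gas phase to the SMD (solvation model based on density) continuum model of acetonitrile at B3LYP-D3(BJ)/def2-SVP, in electronic energy, raises the barrier, counted from the separated molecules, by 3.0 kcal/mol. Going from the gas phase to a conductor-like polarizable continuum model of toluene at B3LYP-D3(BJ)/def2-SVP, in electronic energy, raises the barrier, counted from the separated molecules, by 1.9 kcal/mol, and going from the gas phase to the SMD (solvation model based on density) continuum model of toluene at B3LYP-D3(BJ)/def2-SVP, in electronic energy, raises the barrier, counted from the separated molecules, by 1.4 kcal/mol.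

What remains is where the step leads. The path closes with a -65.0 kcal/mol reaction energy at ωB97M-V/def2-TZVP//B3LYP-D3(BJ)/def2-SVP in the gas phase, in electronic energy, between the minima at the two ends of the path. The calculation also yields a -63.6 kcal/mol reaction energy at B3LYP-D3(BJ)/def2-SVP in the gas phase, in electronic energy, between the minima at the two ends of the path. Another count gives a -76.6 kcal/mol reaction energy at ωB97M-V/def2-TZVP//B3LYP-D3(BJ)/def2-SVP in the gas phase, in electronic energy, between the separate, relaxed molecules of the two sides. The blind forecast of -52.0 kcal/mol for the reaction energy in electronic energy between the separate, relaxed molecules of the two sides at ωB97M-V/def2-TZVP//B3LYP-D3(BJ)/def2-SVP in the gas phase came out 24.6 kcal/mol too high.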